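On the board we have two molecules, `C[CH:3]=[CH2:8]` and `C[CH2:2][C:5]1(N)C[NH:4]1`, and one product, `C[CH:3]([CH3:8])[NH:4]C/[C:5](N)=[CH:2]/C`. The alkene is propene; its partner is a three-membered ring of two carbons and one nitrogen, whose quaternary carbon carries an amino group and an ethyl group. In the product the small ring is open, an isopropyl group sits on nitrogen and an enamine stands beside it. C8-H2 and C3-N4 form; C2-H2 and N4-C5 break. For the starting end, where the path begins, the two partners lie side by side in one complex.

Atom by atom, the IAO charge, at B3LYP-D3(BJ)/def2-SVP, in e at the reactant end of the path, then at the transition state, then at the product end: H2 0.12, 0.17, 0.12; C2 -0.23, -0.26, -0.24; C5 0.22, 0.18, 0.09; N4 -0.45, -0.54, -0.40; C3 -0.10, -0.01, 0.03; C8 -0.31, -0.47, -0.40.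

C8 is the terminal methylene carbon of propene, the atom that takes up H2 and ends as a methyl group of the isopropyl unit. In the calculation, the largest shift toward negative charge among the named atoms on the way to the transition state is C8's: 0.16 e.

The Wiberg bond orders (IAO basis, at B3LYP-D3(BJ)/def2-SVP) of the bonds that change, again at the reactant end of the path, the transition state and the product end: C8-H2 0.00, 0.26, 0.96; C3-N4 0.00, 0.47, 1.00; C2-H2 0.94, 0.64, 0.00; N4-C5 0.93, 0.25, 0.04; C5-C2 0.99, 1.19, 1.75; C3-C8 1.95, 1.43, 1.00.

N4-C5 is the ring bond between the ring nitrogen and the carbon that bears the amino group, and C8-H2 is the new bond of the hydrogen that comes from the methylene group of the ethyl chain. By the computed orders, among the bonds that form or break the one furthest along at the transition state is N4-C5, which breaks, at 77% of its change in bond order; the one least far along is C8-H2, which forms, at 27%. Over the bonds that form or break (C8-H2, C3-N4, C2-H2 and N4-C5), and not over those that only change their order, the synchronicity at the transition state comes to 0.77; at 1 all of them would have gone through the same share of their change in bond order. In the mode that belongs to the single imaginary frequency of 698i cm-1 at the transition state, C8-H2 has the largest share of the stretching of the four forming and breaking bonds: 62%. We look once again at C8, where the new bond to hydrogen and the former double bond of propene meet. Added up over the changing bonds that end at one atom, the Wiberg orders at the reactant end of the path, at the transition state and at the product end come to: C8 (C8-H2 and C3-C8): 1.95, 1.69, 1.96, lowest at the transition state. The six reacting atoms H2, C2, C5, N4, C3 and C8 close a ring at the transition state, and for this passage the calculation gives a 58.8 kcal/mol barrier in electronic energy above the separated molecules at ωB97M-V/def2-TZVP//B3LYP-D3(BJ)/def2-SVP in the gas phase.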